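`CC(C)[C@:3](C)([CH3:1])[Se@@:6](C)=[O:9]`

On the selenium atom Se6 sit a methyl group, the doubly bonded oxygen O9 and the carbon C3. C3 in turn bears the methyl carbon C1, a second methyl group and an isopropyl group, and it carries no hydrogen of its own. The reaction as drawn is `CC(C)[C@:3](C)([CH3:1])[Se@@:6](C)=[O:9]>>CC(C)[C:3](C)=[CH2:1].C[Se:6][OH:9]`. The step drawn here, read from left to right, is a selenoxide syn elimination.

The reactant, `CC(C)C(C)(C)[Se@@](C)=O`, is a neutral molecule drawn with no formal charges, and Se6 is drawn with a defined configuration. Three carbons next to C3 carry hydrogen: C1, the second methyl group and the central carbon of the isopropyl group. The labels mark C1 as the carbon that reacts, and H1 is one of its three hydrogens. Two bonds break, H1-C1 and C3-Se6, and one bond forms, H1-O9. Hydrogen H1 therefore passes from carbon to oxygen, and C3 parts from selenium. C1-C3, a single bond in the reactant, rises to a double bond, and Se6-O9 drops from a double to a single bond. The methyl group on selenium, the second methyl group on C3 and the isopropyl group appear in none of these changes, and no bond between two carbons breaks. One molecule becomes two. The alkene `[CH2:1]=[C:3](C)C(C)C` has the new double bond between C1, now a terminal methylene carbon with two hydrogens, and C3, which bears the remaining methyl group and the isopropyl group. The other product, `C[Se:6][OH:9]`, has Se6 bonded to its methyl group and to O9, and O9 now bears the former H1.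

Both barriers are electronic energies in the gas phase, counted from the reactant at its lowest located minimum, on geometries from B3LYP-D3(BJ)/def2-SVP. At B3LYP-D3(BJ)/def2-SVP this step's barrier is 16.4 kcal/mol, at B3LYP-D3(BJ)/def2-TZVP 18.8 kcal/mol: a move by +2.4 kcal/mol. Among the 57 steps of its class computed alike the median move is +2.6 kcal/mol; between +1.7 kcal/mol and +3.2 kcal/mol lie eight of ten: this step lies inside that span. For a next step of this class computed alike: add the class's median to the barrier at B3LYP-D3(BJ)/def2-SVP and allow for 0.9 kcal/mol: in eight of ten or more of these steps the sum lay that near the barrier at B3LYP-D3(BJ)/def2-TZVP. For this step the sum is 19.0 kcal/mol and the barrier at B3LYP-D3(BJ)/def2-TZVP 18.8 kcal/mol: 0.2 kcal/mol apart, within the allowance; with nothing added the two barriers lie 2.4 kcal/mol apart; this step is itself among the 57 steps counted.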